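Exam question: trace the step `COc1cccc([CH2:6][c:7]2[n:2][o:3][c:8](=O)[o:9]2)c1>>COc1cccc([CH2:6][N:2]=[C:7]=[O:9])c1.O=[C:8]=[O:3]` along its path from the reactant end to the product end, and name the bonds that change, the order in which they change, the place and height of the transition state, and the energy of the reaction.

The answer starts at the reactant end, with `COc1cccc([CH2:6][c:7]2[n:2][o:3][c:8](=O)[o:9]2)c1`. This molecule carries a five-membered ring of two carbons, two oxygens and one nitrogen, and a benzene ring with a methoxy group; a methylene group links the two rings. Inside the first of these rings, N2 is bonded to O3 and to C7, O3 to C8, C8 to O9, and O9 to C7. C7 carries the methylene carbon C6, and C8 carries a carbonyl oxygen outside the ring.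

On the other side of the arrow stand `COc1cccc([CH2:6][N:2]=[C:7]=[O:9])c1` and `O=[C:8]=[O:3]`. Set side by side, the two drawings give the bond changes. C6-N2 forms, while C6-C7, N2-O3 and C8-O9 break. C7-O9 rises to a double bond, and O3-C8 rises to a double bond. C8 and O3 leave as carbon dioxide, while N2, C7 and O9 make up the isocyanate group on C6.

The step drawn here, read from left to right, is a loss of carbon dioxide from a dioxazolone to an isocyanate (the Lossen type).

The state of each bond along the path is told by its length and its bond order. By bond order is meant the Wiberg bond order in the IAO basis. The level is B3LYP-D3(BJ)/def2-SVP in the gas phase and the energies are given in electronic energy, unless something else is named; a barrier is counted from the minimum at the reactant end of the path.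

The bonds to watch at the reactant end are C6-N2, C6-C7, N2-O3 and C8-O9. At 1% of the stretch of the path in which the bonds change the electronic energy at B3LYP-D3(BJ)/def2-SVP in the gas phase is 6.7 kcal/mol above the minimum at the reactant end of the path, with C6-N2 at 2.42 Å (bond order 0.01), C6-C7 at 1.52 Å (0.99), N2-O3 at 1.46 Å (0.94), C8-O9 at 1.53 Å (0.82).

Where does the transition state lie? The transition state lies at 35% of the stretch of the path in which the bonds change.

How high does it stand? The climb to it comes to a barrier of 37.8 kcal/mol in electronic energy above the minimum at the reactant end of the path at B3LYP-D3(BJ)/def2-SVP in the gas phase. Beside that figure stands a barrier of 42.4 kcal/mol in electronic energy above the minimum at the reactant end of the path at ωB97M-V/def2-TZVP//B3LYP-D3(BJ)/def2-SVP in the gas phase.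

How far have the four bonds come at the transition state? The four forming and breaking bonds have made 45% of their change in bond order at the transition state, on average: by that measure (under 40% early, over 60% late) it is central; where it lies on the way, in per cent of the stretch, is another measure.

How do the bonds on C6 stand against the ring bonds at that point? At the transition state, C6-N2 is less advanced than N2-O3, and at the transition state, C6-C7 is less advanced than C8-O9.

The path has a single stage.

Do the bonds change together or one after the other? Along the path N2-O3 changes before C6-N2, and along the path C6-C7 lags behind C8-O9.

Now take C6, the carbon that goes from C7 to N2. At 75% of the stretch of the path in which the bonds change the electronic energy at B3LYP-D3(BJ)/def2-SVP in the gas phase is 4.0 kcal/mol above the minimum at the reactant end of the path, with C6-N2 at 1.81 Å (bond order 0.64), C6-C7 at 1.95 Å (0.20), N2-O3 at 2.58 Å (0.00), C8-O9 at 2.52 Å (0.01).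

At 75% of that stretch the path is not yet at its end: the energy there lies 48.0 kcal/mol above the minimum at the product end of the path. Over the path, the calculation gives a reaction energy in electronic energy between the minima at the two ends of the path at B3LYP-D3(BJ)/def2-SVP in the gas phase that comes to -44.0 kcal/mol.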